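You have four bonds to watch in `FC(F)[CH2:9][OH:6].FC(F)[C:8](c1ccc(Br)cc1)=[O:7]>>FC(F)[CH:9]=[O:6].FC(F)[C@H:8](c1ccc(Br)cc1)[OH:7]`: H9-C9 and O6-H6 break, H9-C8 and H6-O7 form. The step drawn here, read from left to right, is an uncatalysed transfer of two hydrogens from an alcohol to a carbonyl group.

Read the left side with me. In the alcohol `[OH:6][CH2:9]C(F)F`, C9 carries the difluoromethyl group, the oxygen O6 and the hydrogen H9, and O6 carries H6. In the carbonyl partner `[O:7]=[C:8](c1ccc(Br)cc1)C(F)F`, C8 carries a second difluoromethyl group and a bromophenyl ring, and it is double-bonded to O7.

Now the right side. H9 has gone from C9 to C8, a trip from carbon to carbon, and H6 has gone from O6 to O7, a trip from oxygen to oxygen. C9-O6 rises to a double bond, and C8-O7 drops to a single bond. The left partner leaves as the aldehyde `O=CC(F)F`, and the right partner leaves as the alcohol `O[C@@H](c1ccc(Br)cc1)C(F)F`.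

The drawing gives you the atoms that trade partners. For heights and bond changes you need the calculation, and two conventions go with it. Unless something else is named, barriers are counted from the complex of the two partners and given in electronic energy, in the gas phase, at B3LYP-D3(BJ)/def2-SVP. And for the bonds, the bond orders are of Wiberg's kind, in the IAO basis.

Now walk along the path with H9 and H6 in view, each with its old and its new partner: once 26% of the stretch of the path in which the bonds change lies behind, the electronic energy at B3LYP-D3(BJ)/def2-SVP in the gas phase has come to 23.9 kcal/mol above the complex of the two partners; H9-C8 measures 1.61 Å (bond order 0.15), H6-O7 measures 1.41 Å (0.20), H9-C9 measures 1.14 Å (0.77), O6-H6 measures 1.01 Å (0.66).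

Where does the transition state lie? The transition state lies at 40% of the stretch of the path in which the bonds change. How high does it stand? The climb comes out as a barrier of 34.4 kcal/mol in electronic energy above the complex of the two partners at B3LYP-D3(BJ)/def2-SVP in the gas phase, and beside it stands a barrier of 40.0 kcal/mol in electronic energy above the complex of the two partners at ωB97M-V/def2-TZVP//B3LYP-D3(BJ)/def2-SVP in the gas phase.

How far have the four bonds come at that saddle point? At the transition state the four forming and breaking bonds stand, on average, at 53% of their change in bond order; under 40% counts as early and over 60% as late, so it is central; the per cent of the stretch measures something else, the place on the way. Take H6 next: how do its two bonds compare there? At the transition state, H6-O7 and O6-H6 are about equally far along. And H9, with C9 and C8? H9-C9 and H9-C8 are about equally far along at the transition state.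

Do H6-O7 and H9-C8 change together or one after the other? Along the path H6-O7 and H9-C8 change together.

Now go on to C9 and O6, the atoms that give up H9 and H6: once 97% of the stretch of the path in which the bonds change lies behind, the electronic energy at B3LYP-D3(BJ)/def2-SVP in the gas phase has come to 20.6 kcal/mol above the complex of the two partners; H9-C8 measures 1.11 Å (bond order 0.85), H6-O7 measures 0.98 Å (0.79), H9-C9 measures 1.86 Å (0.06), O6-H6 measures 1.79 Å (0.07).

From the point at 97% of that stretch the energy has 7.8 kcal/mol yet to fall to the minimum at the product end of the path. The step comes with a 12.8 kcal/mol reaction energy in electronic energy between the minima at the two ends of the path at B3LYP-D3(BJ)/def2-SVP in the gas phase.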